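How close can someone come to this step's barrier and transition state from the structures alone?

Let us take it slowly, and begin with what the forecaster could see, and what not. It had the structures, the bonds that change, the level of theory, the medium and what was being asked, and it had no number from the calculation at all. The drawing in front of it was this: `FC(F)[CH2:1][OH:9].c1coc(C[CH:2]=[O:4])n1>>FC(F)[CH:1]=[O:9].c1coc(C[CH2:2][OH:4])n1`. As drawn, from left to right, this step is an uncatalysed transfer of two hydrogens from an alcohol to a carbonyl group. Partner A is `[OH:9][CH2:1]C(F)F`, which bears C1, H1, H9 and O9, and partner B is `[O:4]=[CH:2]Cc1ncco1`, which bears C2 and O4.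

Read the drawing from left to right. C1 bears O9, H1, a further hydrogen and a difluoromethyl group, and H9 sits on O9. C2 bears O4 and a methylene that leads to an oxazole ring. H1 must move from C1 to C2, and H9 must move from O9 to O4. C1-O9 rises to a double bond, and C2-O4 drops to a single bond.

The forecaster reasoned that the difluoromethyl group would make C1 a poor hydride giver. It expected the same group to disfavour the aldehyde being produced. The forecaster thought the oxazole side would give the new alcohol no special stabilisation. The exchange should therefore be uphill, and the forecaster concluded that the transition state would be late. With a late saddle point, H1-C1 should be stretched past its normal length. The forecaster also expected H9 to be all but settled on O4, since it assumed that transfer between oxygens would run ahead of transfer between carbons. The forecaster argued that a double transfer with no metal or acid to organise the partners would have to pay for poor orbital overlap and charge separation in its barrier.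

Now to the calculation, one question at a time. The saddle point on this path has a single imaginary frequency of 1404i cm-1. Start with the bond that H1 leaves. The path shows H1-C1 measuring 1.10 Å at the reactant end of the path and then H1-C1 measuring 1.33 Å at the transition state. The forecast of 1.42 Å for H1-C1 turned out 0.09 Å too long, which counts as a hit. On the receiving side of H1 the calculation has H1-C2 measuring 1.35 Å and H1-C2 measuring 1.11 Å at the product end of the path.

Turn now to the other hydrogen. Its old bond goes from O9-H9 measuring 0.97 Å at the reactant end of the path to O9-H9 measuring 1.25 Å at the transition state. The new bond to O4 shows H9-O4 measuring 1.14 Å. The forecast of 1.10 Å for H9-O4 turned out 0.04 Å too short, which counts as a hit.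

A second measure helps here. Bond orders are Wiberg bond orders in the IAO basis and charges are IAO charges, at B3LYP-D3(BJ)/def2-SVP. Around H1, the saddle point holds a bond order of 0.47 for H1-C1 at the transition state and a bond order of 0.45 for H1-C2. Around H9 it holds a bond order of 0.38 for O9-H9 and a bond order of 0.49 for H9-O4. The two carbon-oxygen bonds stand at a bond order of 1.35 for C1-O9 and a bond order of 1.30 for C2-O4. How far has each pair travelled? H1-C1 and H1-C2 are about equally far along at the transition state, and at the transition state, H9-O4 and O9-H9 are about equally far along. On average the four forming and breaking bonds stand at 52% of their change in bond order at the transition state. As for where the saddle point lies on the path, the blind forecast that the transition state would be late does not hold: the saddle point is central. Along the path the bonds change in one stage, and along the path H9-O4 and H1-C2 change together.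

Next come the frontier orbitals of the two partners. Partner A has the HOMO of partner A at -7.9 eV at B3LYP-D3(BJ)/def2-SVP and the LUMO of partner A at 1.0 eV at B3LYP-D3(BJ)/def2-SVP. Partner B has the HOMO of partner B at -7.1 eV at B3LYP-D3(BJ)/def2-SVP and the LUMO of partner B at -0.9 eV at B3LYP-D3(BJ)/def2-SVP. The gap from the HOMO of partner A to the LUMO of partner B at B3LYP-D3(BJ)/def2-SVP, 7.0 eV, is smaller than the gap from the HOMO of partner B to the LUMO of partner A at B3LYP-D3(BJ)/def2-SVP, 8.1 eV.

What remains is the energy. Unless something else is named, an energy here is an electronic energy at ωB97M-V/def2-TZVP on geometries from B3LYP-D3(BJ)/def2-SVP in the gas phase and a barrier is counted from the separated molecules. A barrier can be split into the cost of distorting each partner and the interaction between them. The 56.1 kcal/mol of electronic energy to distort partner A, the 15.5 kcal/mol of electronic energy to distort partner B and the electronic interaction energy of -51.2 kcal/mol between them add up to the barrier of 20.4 kcal/mol in electronic energy above the separated molecules at B3LYP-D3(BJ)/def2-SVP in the gas phase. Between the two sides of the reaction the calculation gives a 3.2 kcal/mol reaction energy at ωB97M-V/def2-TZVP//B3LYP-D3(BJ)/def2-SVP in the gas phase, in electronic energy, between the separate, relaxed molecules of the two sides. The height of the saddle point comes at the end. The barrier in electronic energy above the separated molecules in the gas phase, always with the saddle point and the minima on both sides as optimised at B3LYP-D3(BJ)/def2-SVP, comes to 20.4 kcal/mol at B3LYP-D3(BJ)/def2-SVP, 29.1 kcal/mol at B3LYP/6-31G(d), 23.8 kcal/mol at PBE0-D3(BJ)/def2-TZVP, 24.3 kcal/mol at ωB97X-D/def2-SVP and 30.3 kcal/mol at ωB97M-V/def2-TZVP. The blind forecast of 38.0 kcal/mol for the barrier in electronic energy above the separated molecules at ωB97M-V/def2-TZVP//B3LYP-D3(BJ)/def2-SVP in the gas phase turned out 7.7 kcal/mol too high.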